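`O=c1o[c:2](C(F)(F)F)[cH:1][cH:5][cH:7]1.OC[C:6]#[CH:8]>>O=C1O[C@:2]2(C(F)(F)F)[CH:1]=[CH:5][C@H:7]1[C:6](CO)=[CH:8]2`

`C[c:2]1oc(=O)[cH:7][cH:5][cH:1]1.OC[C:6]#[CH:8]>>C[C@@:2]12OC(=O)[C@@H:7]([CH:5]=[CH:1]1)[C:6](CO)=[CH:8]2`

The pair shown is made of two reactions of a single class: each time, from left to right as drawn, a Diels-Alder reaction of a 2-pyrone with an alkyne.

The single change between the two structures is the group on C2: a trifluoromethyl group in the trifluoromethyl member, a methyl group in the methyl member. The left-hand side of each reaction holds two separate molecules. One is the pyrone, a six-membered ring of five carbons and one oxygen, with a carbonyl group on a ring carbon beside that oxygen. The other, in both members, is an alkyne with a hydrogen on C8 and a hydroxymethyl group on C6. The right-hand side holds one bicyclic molecule, in which the ring oxygen and the carbonyl carbon now form a bridge. Two bonds form, C7-C6 and C2-C8, and none breaks. C6-C8 drops to a double bond, C1-C2 drops to a single bond, C7-C5 drops to a single bond, and C5-C1 rises to a double bond. On the left-hand side, C2 is bonded to the ring oxygen, to C1 and to the changed group. On the right-hand side, it is also bonded to C8 and is a bridgehead. On both sides, then, the changed group sits directly on C2, an atom whose bonds change and one end of the new bond C2-C8. The other new bond, C7-C6, stands further off, with C1 and C5 lying between C2 and C7 along the ring.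

Both reaction energies are defined alike: the difference between the separate, relaxed molecules of the two sides, with the left-hand side subtracted; neither kind of energy has structures of its own: structures and harmonic frequencies are those of B3LYP-D3(BJ)/def2-SVP; reaction energies are ranked with their signs, the more negative being the lower, and not ranked at 1.0 kcal/mol or less apart; the reaction energies compared come from the single level B3LYP-D3(BJ)/def2-SVP, for the gas phase; in the zero-point-corrected energy each molecule's electronic energy is raised by the zero-point energy of its harmonic vibrations.

In electronic energy the trifluoromethyl member shows a reaction energy of -41.9 kcal/mol, the methyl member one of -37.6 kcal/mol; the trifluoromethyl member's reaction energy is the lower of the two, by 4.3 kcal/mol.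

The trifluoromethyl member has a reaction energy of -37.9 kcal/mol in the zero-point-corrected energy, the methyl member one of -33.4 kcal/mol: a difference of 4.5 kcal/mol, and the trifluoromethyl member lies lower.

Run the methyl member's reaction forwards and the trifluoromethyl member's backwards, on paper: the energy of that exchange is the methyl member's reaction energy less the trifluoromethyl member's.

The trifluoromethyl member's reaction energy shifts by +4.0 kcal/mol between electronic energy and the zero-point-corrected energy; the methyl member's shifts by +4.2 kcal/mol: the difference goes from +4.3 kcal/mol to +4.5 kcal/mol, a change of 0.2 kcal/mol.

For this class the count runs over 550 pairs, which draw on 320 reactions: by size, reaction energies shift by 4.2 kcal/mol in the median and differences change by 0.2 kcal/mol; eight in ten differences change by no more than 0.6 kcal/mol; ranking is possible in electronic energy for 430 pairs: in the zero-point-corrected energy the ranking comes out the same in 407, opposite in none, too close to call in 23; this pair was itself counted for the class.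

If a pair is a new one of this class, the difference in electronic energy serves as the estimate in the zero-point-corrected energy, to within 0.6 kcal/mol eight times out of ten; in 407 of the 430 ranked pairs the lower member stays the same; single reaction energies are shifted at least twice as much, 4.2 kcal/mol against 0.2 kcal/mol in the median; what is measured is the change of the kind of energy, not the error of the harmonic treatment.

In this pair the difference changes by 0.2 kcal/mol, within the rule's 0.6 kcal/mol; in electronic energy as in the zero-point-corrected energy, the lower reaction energy belongs to the trifluoromethyl member.

How often such an estimate holds was counted on some computed cases of the class; for further cases it may hold less often.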